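Start with what the forecaster could see, and what not. It had the two drawn structures, `[H]/N=C(\CC(N)=O)C(=O)O` and `[H]/N=C1\CC1(N)OC(=O)O`, the list of bonds that change, and the method. It had no energy, no length and no bond order from the calculation. You are in the same position for the next few minutes, so look at the drawing with me.

With its labels the reaction is `[H]/N=[C:4](\C[C:1](N)=[O:2])[C:6](=O)O>>[H]/N=[C:4]1\C[C:1]1(N)[O:2][C:6](=O)O`. What sits where? C4 is the imine carbon. It carries the acid group through C6, and a methylene group links it to the amide carbon C1, whose oxygen is O2. In the product C1-C4 forms, and with the methylene carbon that closes a three-membered ring. C6-C4 breaks, and C6-O2 forms, so the acid carbon ends up on the former amide oxygen. C1-O2 drops to a single bond. The reacting atoms C4, C1, O2 and C6 make up a ring of four atoms at the saddle point.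

How did the forecaster go on from there? The forecaster reasoned that a group moving across four centres is an awkward arrangement for a thermal shift. It thought that the molecule offers no easier route through an intermediate. The forecaster judged that the neighbouring groups would help only slightly. It reasoned that the small ring with its exocyclic double bond makes the product costly, and that the amide would give up its stabilisation. The step should therefore run strongly uphill, and the barrier was expected to lie above that of ordinary bond-forming steps. The forecaster concluded that the transition state would look like the product and so come late. Both forming bonds were expected to be fairly short there. The forecaster argued that oxygen attack on a carboxyl carbon develops earlier, so that C6-O2 should be the shorter of the two forming bonds.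

Now to the optimised saddle point, bond by bond. Take the ring closure as your starting question: how close have the two carbons come? The geometry has C1-C4 measuring 1.90 Å at the transition state, against C1-C4 measuring 1.47 Å at the product end of the path. On this distance, the blind forecast of 1.95 Å for C1-C4 at the transition state came out 0.05 Å too long, which counts as a hit.

And the acid carbon on its way to the oxygen? Here you find C6-O2 measuring 1.48 Å, and the finished bond is C6-O2 measuring 1.34 Å at the product end of the path. The blind forecast of 1.85 Å for C6-O2 at the transition state came out 0.37 Å too long.

The bond that has to go is the third one to look at. It starts as C6-C4 measuring 1.52 Å at the reactant end of the path and appears as C6-C4 measuring 2.13 Å at the transition state.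

Lengths of different kinds of bond are awkward to set side by side, so you want bond orders as well. A word on conventions: charges are IAO charges and bond orders are Wiberg bond orders in the IAO basis, at B3LYP-D3(BJ)/def2-SVP. The saddle point shows C1-C4 with a bond order of 0.35 at the transition state and C6-O2 with a bond order of 0.74. Beside them stands C6-C4 with a bond order of 0.30, and the former carbonyl bond appears as C1-O2 with a bond order of 1.09.

How far along is each change, counted toward its own product value? For the ring bond, C1-C4 has covered 38% of the way to its product bond order. For the new bond to oxygen, C6-O2 has covered 69% of the way to its product bond order, and for the breaking bond, C6-C4 has covered 68% of the way to its product bond order. Between the two forming bonds, C6-O2 is further along than C1-C4 at the transition state. As for the course of the whole path, along the path the bonds change in one stage. Averaging gives you one figure for the saddle point: on average the three forming and breaking bonds stand at 58% of their change in bond order at the transition state. Where does that place it on the path? The blind forecast that the transition state would be late does not hold: this is a central transition state.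

That leaves the energies, and you need the convention before any value: energies are given in electronic energy at ωB97M-V/def2-TZVP//B3LYP-D3(BJ)/def2-SVP in the gas phase, unless something else is named, and a barrier is counted from the minimum at the reactant end of the path. Between the two ends, the path has a reaction energy of 39.0 kcal/mol in electronic energy between the minima at the two ends of the path at ωB97M-V/def2-TZVP//B3LYP-D3(BJ)/def2-SVP in the gas phase. How high is the climb? The calculation finds a barrier in electronic energy above the minimum at the reactant end of the path at ωB97M-V/def2-TZVP//B3LYP-D3(BJ)/def2-SVP in the gas phase that comes to 92.8 kcal/mol. Concerning that height, the blind forecast of 72.0 kcal/mol for the barrier in electronic energy above the minimum at the reactant end of the path at ωB97M-V/def2-TZVP//B3LYP-D3(BJ)/def2-SVP in the gas phase came out 20.8 kcal/mol too low.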